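Drawn as `CC/[CH:6]=[N+:9](/C)[O-:7].C1CC1[C:4]#[CH:3]>>CC[C@H:6]1[N:9](C)[O:7][CH:3]=[C:4]1C1CC1`, the step has two bonds to make, C6-C4 and O7-C3, while C6-N9 drops to a single bond and C4-C3 drops to a double bond. As drawn, from left to right, this step is a 1,3-dipolar cycloaddition of a nitrone to an alkyne.

In the nitrone, C6 carries one hydrogen and an ethyl group and is doubly bonded to N9. N9 bears a methyl group and the formal positive charge, and its remaining neighbour, O7, bears the formal negative charge. The alkyne is terminal: C3 carries a hydrogen, and C4 carries a cyclopropyl group. The new carbon-carbon bond joins the nitrone carbon to the alkyne carbon that bears the cyclopropyl group, and the new carbon-oxygen bond joins O7 to the alkyne carbon that bears the hydrogen. The product is a five-membered ring containing one oxygen and one nitrogen, directly bonded to each other. No atom in it carries a formal charge. C6 now has four different substituents and is a stereocentre, drawn as a single enantiomer.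

A barrier is counted from the separated molecules; the geometries are those optimised in the gas phase, and a solvent model enters by single-point energies on them; barriers are told in electronic energy, at B3LYP-D3(BJ)/def2-SVP. For this step the calculation gives a barrier of 11.3 kcal/mol in the gas phase and of 15.1 kcal/mol in a conductor-like polarizable continuum model of acetonitrile; the shift with the change of medium is +3.8 kcal/mol. Across the 473 steps counted in this class, the median of the shifts is +3.8 kcal/mol, and +2.3 kcal/mol to +5.1 kcal/mol is the span of eight in ten; this step is one of the counted; it lies within that span. When a further step of the class is taken up, add 3.8 kcal/mol to its barrier in the gas phase to estimate the one in the conductor-like model of acetonitrile; that estimate has a margin of 1.5 kcal/mol (so far does the span reach from its median); that margin is on the change of medium alone. Put to this step, the rule gives 11.3 kcal/mol plus 3.8 kcal/mol, or 15.1 kcal/mol: to the tenth the barrier computed in the conductor-like model of acetonitrile; with nothing added the gap would be 3.8 kcal/mol.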